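`C[C:1](Cl)=[C:7]=O.CCC[CH:9]=[O:3]`

In this step C1-C9 forms and C7-O3 forms. What has to give way? C1-C7 drops to a single bond, and C9-O3 drops to a single bond. You can read all of that off `C[C:1](Cl)=[C:7]=O.CCC[CH:9]=[O:3]>>CCC[C@@H:9]1[C@:1](C)(Cl)[C:7](=O)[O:3]1`. In `C[C:1](Cl)=[C:7]=O`, C1 carries a methyl group and a chlorine and is double-bonded to C7, which keeps its own oxygen. In `CCC[CH:9]=[O:3]`, C9 is double-bonded to O3. The product `CCC[C@H:9]1[O:3][C:7](=O)[C@@:1]1(C)Cl` has a four-membered ring of C9, C1, C7 and O3.

The saddle point and the minima on both sides were optimised at B3LYP-D3(BJ)/def2-SVP in the gas phase, and every other level here is a single point on those geometries. What is open? How high is the barrier at each level, and how far does each number stand from the one at the geometry's own level?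

Throughout, energies are given in electronic energy at B3LYP-D3(BJ)/def2-SVP in the gas phase, unless something else is named, and a barrier is counted from the separated molecules. For the geometry's own level, the calculation finds a 16.7 kcal/mol barrier in electronic energy above the separated molecules at B3LYP-D3(BJ)/def2-SVP in the gas phase. Now take the other levels one at a time. The first single point brings a 23.8 kcal/mol barrier in electronic energy above the separated molecules at B3LYP/6-31G(d)//B3LYP-D3(BJ)/def2-SVP in the gas phase. Next in the row you have a 20.7 kcal/mol barrier in electronic energy above the separated molecules at B3LYP-D3(BJ)/def2-TZVP//B3LYP-D3(BJ)/def2-SVP in the gas phase. Then comes a 14.2 kcal/mol barrier in electronic energy above the separated molecules at PBE0-D3(BJ)/def2-SVP//B3LYP-D3(BJ)/def2-SVP in the gas phase. The row ends with a 23.9 kcal/mol barrier in electronic energy above the separated molecules at ωB97X-D/def2-TZVP//B3LYP-D3(BJ)/def2-SVP in the gas phase.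

What about the product side? The geometry's own level yields a reaction energy of -39.2 kcal/mol in electronic energy between the separate, relaxed molecules of the two sides at B3LYP-D3(BJ)/def2-SVP in the gas phase. In the same order of levels, you first meet a reaction energy of -32.6 kcal/mol in electronic energy between the separate, relaxed molecules of the two sides at B3LYP/6-31G(d)//B3LYP-D3(BJ)/def2-SVP in the gas phase. The second single point brings a reaction energy of -32.7 kcal/mol in electronic energy between the separate, relaxed molecules of the two sides at B3LYP-D3(BJ)/def2-TZVP//B3LYP-D3(BJ)/def2-SVP in the gas phase. The third gives a reaction energy of -47.0 kcal/mol in electronic energy between the separate, relaxed molecules of the two sides at PBE0-D3(BJ)/def2-SVP//B3LYP-D3(BJ)/def2-SVP in the gas phase. For the fourth, the computed value is a reaction energy of -38.1 kcal/mol in electronic energy between the separate, relaxed molecules of the two sides at ωB97X-D/def2-TZVP//B3LYP-D3(BJ)/def2-SVP in the gas phase.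

So how far apart are the barriers? Hold each level against the geometry's own, in that same order. To begin with, set against B3LYP-D3(BJ)/def2-SVP, B3LYP/6-31G(d)//B3LYP-D3(BJ)/def2-SVP raises the barrier, counted from the separated molecules, by 7.1 kcal/mol, both in electronic energy in the gas phase. Moving on, set against B3LYP-D3(BJ)/def2-SVP, B3LYP-D3(BJ)/def2-TZVP//B3LYP-D3(BJ)/def2-SVP raises the barrier, counted from the separated molecules, by 4.0 kcal/mol, both in electronic energy in the gas phase. For the third level, set against B3LYP-D3(BJ)/def2-SVP, PBE0-D3(BJ)/def2-SVP//B3LYP-D3(BJ)/def2-SVP lowers the barrier, counted from the separated molecules, by 2.5 kcal/mol, both in electronic energy in the gas phase. And for the fourth, set against B3LYP-D3(BJ)/def2-SVP, ωB97X-D/def2-TZVP//B3LYP-D3(BJ)/def2-SVP raises the barrier, counted from the separated molecules, by 7.2 kcal/mol, both in electronic energy in the gas phase.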